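`C1COC([C:1]#[N+:9][S-:4])O1.N#CC[N:2]=[CH2:5]`

Two bonds have to be made in this step, C1-N2 and S4-C5, and no bond is drawn as breaking. N2-C5 drops to a single bond. C1-N9 is drawn triple on the left and double on the right.

The reaction as drawn is `C1COC([C:1]#[N+:9][S-:4])O1.N#CC[N:2]=[CH2:5]>>N#CC[N:2]1[C:1](C2OCCO2)=[N:9][S:4][CH2:5]1`.

As drawn, from left to right, this step is a 1,3-dipolar cycloaddition of a nitrile sulfide to an imine.

Read the left side atom by atom. In the nitrile sulfide, C1 is bonded to N9, and N9 to S4. N9 carries the formal positive charge and S4 the formal negative charge. The nitrile sulfide also bears a five-membered ring with two oxygen atoms. This ring stands on C1 and stays as drawn. In the imine, N2 carries a cyanomethyl group and is doubly bonded to C5, a methylene end. The cyano group stays as drawn too.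

Each partner gives two atoms to the new bonds: C1 and S4 from the nitrile sulfide, N2 and C5 from the imine. C1 goes to N2 and S4 goes to C5, so a ring closes. The product holds a second five-membered ring, with one sulfur and two nitrogen atoms. Its atoms run C1, N9, S4, C5, N2.

What follows is electronic energy at B3LYP-D3(BJ)/def2-SVP in the gas phase, with each barrier counted from the complex of the two partners, wherever nothing else is named. Bond orders are Wiberg bond orders in the IAO basis. The drawing leaves three things open: where the transition state lies, how high the barrier is, and how far the bond changes have come there.

Where does the transition state lie? The transition state is reached at 28% of the stretch of the path in which the bonds change.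

The atoms to look at close to that place are C1 and N2, then S4 and C5. 25% of the way along the stretch of the path in which the bonds change, the electronic energy at B3LYP-D3(BJ)/def2-SVP in the gas phase lies 5.3 kcal/mol above the complex of the two partners; C1-N2 measures 2.13 Å (bond order 0.25), S4-C5 measures 2.76 Å (0.23).

How high is the barrier? The calculation gives a barrier of 5.3 kcal/mol at B3LYP-D3(BJ)/def2-SVP in the gas phase, in electronic energy, above the complex of the two partners, and beside it stands a barrier of 8.1 kcal/mol at ωB97M-V/def2-TZVP//B3LYP-D3(BJ)/def2-SVP in the gas phase, in electronic energy, above the complex of the two partners.

How far have the bond changes come at the transition state? Judged by how far the bond changes have come at the transition state, 24% on average (under 40% early, over 60% late), the transition state is early; the per cent of the stretch says where it lies on the way, which is another measure. The path runs in one stage.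

What stands between C1 and N2, and between S4 and C5, further along? 75% of the way along the stretch of the path in which the bonds change, the electronic energy at B3LYP-D3(BJ)/def2-SVP in the gas phase lies 23.6 kcal/mol below the complex of the two partners; C1-N2 measures 1.46 Å (bond order 0.97), S4-C5 measures 2.16 Å (0.80). The path goes on beyond the point at 75% of that stretch: the energy there is still 12.9 kcal/mol above the minimum at the product end of the path. The step has a reaction energy of -36.5 kcal/mol at B3LYP-D3(BJ)/def2-SVP in the gas phase, in electronic energy, between the minima at the two ends of the path.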